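Bonds to make in `C[Si](C)(C)[c:3]1c(=O)o[cH:4][cH:2][cH:9]1.FC(F)[C:1]#[CH:5]>>C[Si](C)(C)[C@@:3]12C(=O)O[C@@H:4]([CH:2]=[CH:9]1)[CH:5]=[C:1]2C(F)F` are C3-C1 and C4-C5; the other four changes are shifts of bond order inside the two molecules.

As drawn, from left to right, this step is a Diels-Alder reaction of a 2-pyrone with an alkyne.

Take the ring molecule. It is a six-membered ring holding one oxygen, and from the silyl end it runs C3, the carbonyl carbon, the ring oxygen, C4, C2, C9, and back to C3. The carbonyl carbon and the ring oxygen make up a ring ester. C3 carries the trimethylsilyl group and has no hydrogen; C4, C2 and C9 each carry one hydrogen. As drawn, the ring has two carbon-carbon double bonds, C3-C9 and C2-C4, joined through C9-C2, and the reacting ends of that four-carbon stretch are C3 and C4.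

The other molecule is a small terminal alkyne. C5 is the end carbon and carries one hydrogen; C1 is the inner carbon and carries the difluoromethyl group. The labels fix the pairing: C1, with its difluoromethyl group, bonds to the silyl-bearing C3, and the hydrogen-bearing C5 bonds to C4, the ring carbon attached to the ring oxygen.

Within the pyrone ring, C3-C9 drops to a single bond, C2-C4 drops to a single bond, and C9-C2 rises to a double bond. C1-C5, a triple bond in the alkyne, ends as a double bond. The product is bicyclic, with C3 and C4 as bridgeheads linked by three bridges: the ring ester, the C9-C2 double bond and the C1-C5 double bond. C3 now bears the silyl group, the carbonyl carbon, C9 and C1; C4 bears its hydrogen, the ring oxygen, C2 and C5.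

On geometries from B3LYP-D3(BJ)/def2-SVP throughout: electronic energies in the gas phase, with barriers from the separated molecules. The barrier of this step: 27.2 kcal/mol at B3LYP/def2-SVP; 16.1 kcal/mol at B3LYP-D3(BJ)/def2-SVP; the move, -11.1 kcal/mol. Over 77 steps of the class, computed alike, that change has a median of -10.0 kcal/mol; its middle eight tenths run from -11.0 kcal/mol to -8.9 kcal/mol: this step lies under the lower end of that span. A next step of this class computed alike: its barrier at B3LYP/def2-SVP plus the class's median, give or take 1.1 kcal/mol, is what to expect at B3LYP-D3(BJ)/def2-SVP: it held in eight of ten or more of these steps. For this step too the sum came within the allowance: 17.2 kcal/mol, 1.1 kcal/mol from its barrier at B3LYP-D3(BJ)/def2-SVP; the allowance is the longer of the span's two sides, so a step beyond the span's nearer end can still lie within the allowance; taken as it is, the barrier at B3LYP/def2-SVP misses that at B3LYP-D3(BJ)/def2-SVP by 11.1 kcal/mol; this step is itself among the 77 steps counted.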